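In `C/[C:4](N[CH:7]=[O:5])=[CH:2]\N>>C[C:4]12N[CH:7]1[O:5][CH:2]2N` the bonds to make are C4-C7 and C2-O5, and the double bonds C4-C2 and C7-O5 each drop to a single bond. The bonds that change in this step: a carbon-carbon bond forms, a carbon-oxygen bond forms, a carbon-carbon double bond becomes a single bond and a carbon-oxygen double bond becomes a single bond; the members of its class, steps that start from one molecule, drawn from a public data set and recomputed here, share this pattern. In the steps of one class the same bonds change and the same ones share an atom; the members have at most 9 non-hydrogen atoms.

The reactant is a single open-chain molecule that holds an alkene and a formamide group. C4 is one alkene carbon, and it carries a methyl group and the formamide nitrogen. That nitrogen bears one hydrogen and links C4 to C7, the formyl carbon. C7 carries one hydrogen and the double-bonded O5. C2 is the second alkene carbon, and it carries one hydrogen and an amino group. The product is a bicyclic molecule with two rings that share the new C4-C7 bond. The three-membered ring holds C4, C7 and the nitrogen between them, and the four-membered ring holds C4, C7, O5 and C2. C4 now bears the methyl group, the ring nitrogen, C7 and C2. C7 bears its hydrogen, the ring nitrogen, C4 and O5. C2 bears its hydrogen, the amino group, C4 and O5, and O5 is a ring oxygen between C7 and C2.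

Barriers from the minimum at the reactant end of the path, in electronic energy, in the gas phase, on geometries optimised at B3LYP-D3(BJ)/def2-SVP. 73.7 kcal/mol at B3LYP/def2-SVP, 73.3 kcal/mol at B3LYP-D3(BJ)/def2-SVP: this step's barrier moves by -0.4 kcal/mol between the two. That move has a median of -0.4 kcal/mol in its class (118 steps computed alike) and runs from -0.9 kcal/mol to +0.4 kcal/mol in eight of ten: this step lies inside that span. The class's median move is small, -0.4 kcal/mol, so it is the allowance that counts; for a next step of this class computed alike, add the class's median to its barrier at B3LYP/def2-SVP and allow 0.8 kcal/mol either way for the barrier at B3LYP-D3(BJ)/def2-SVP: of the steps counted, eight of ten or more bear that out. This step's own barriers, 73.7 kcal/mol at B3LYP/def2-SVP and 73.3 kcal/mol at B3LYP-D3(BJ)/def2-SVP, differ by 0.4 kcal/mol; once the median is added the distance is 0.0 kcal/mol (the sum: 73.3 kcal/mol): within the allowance. This step is one of the 118 steps counted.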